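`CC(=O)OCC[S:8]C.C=CC[CH2:7][Cl:9]`

Notes to self on this sulfur alkylation. S8 carries a methyl group and a two-carbon chain that ends at the oxygen of an ester group. C7 is a methylene carbon bearing Cl9, and its other neighbour is a second methylene, which leads on to a terminal carbon-carbon double bond.

The reaction as drawn: `CC(=O)OCC[S:8]C.C=CC[CH2:7][Cl:9]>>C=CC[CH2:7][S@+:8](C)CCOC(C)=O.[Cl-:9]`

The step drawn here, read from left to right, is a bimolecular alkylation of a sulfide by an alkyl halide to a sulfonium salt.

So S8-C7 forms and C7-Cl9 breaks. The sulfur ends with a formal positive charge, and Cl9 goes off as chloride.

Now the forecast, from the structures alone. The forecaster reasoned that S8 would attack C7 from the side opposite Cl9. It expected the two bond changes to be coupled through a single transition state, which would give a path in one stage. The forecaster judged C7 to be a primary centre open to attack from the back. It reasoned that a neutral sulfide must separate charge on the way to an ion pair, and it argued that such displacements need heating. The forecaster expected C7-Cl9 to run slightly ahead of S8-C7 because chloride would depart readily. The forecaster pictured the transition state near the middle of the path.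

Now the path itself. The level is B3LYP-D3(BJ)/ma-def2-SVP (with p functions on hydrogen) in a conductor-like polarizable continuum model of acetonitrile and the energies are given in electronic energy, unless something else is named; a barrier is counted from the complex of the two partners; the geometries were optimised in that medium too. By bond order is meant the Wiberg bond order in the IAO basis, by charge the IAO charge.

The bonds to watch are S8-C7 and C7-Cl9, and at 5% of the stretch of the path in which the bonds change the electronic energy at B3LYP-D3(BJ)/ma-def2-SVP (with p functions on hydrogen) in a conductor-like polarizable continuum model of acetonitrile is 7.6 kcal/mol above the complex of the two partners, with S8-C7 at 2.93 Å (bond order 0.05), C7-Cl9 at 1.99 Å (0.85).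

Where does the transition state lie? The transition state lies at 46% of the stretch of the path in which the bonds change. Concerning its place on the way, the blind forecast that the transition state would be central holds: judged by how far the bond changes have come at the transition state, 48% on average (under 40% early, over 60% late), the transition state is central; the per cent of the stretch says where it lies on the way, which is another measure.

How high is it? The transition state has a 25.7 kcal/mol barrier in electronic energy above the complex of the two partners at ωB97M-V/def2-TZVP//B3LYP-D3(BJ)/ma-def2-SVP (with p functions on hydrogen) in a conductor-like polarizable continuum model of acetonitrile. The path itself has a 17.2 kcal/mol barrier in electronic energy above the complex of the two partners at B3LYP-D3(BJ)/ma-def2-SVP (with p functions on hydrogen) in a conductor-like polarizable continuum model of acetonitrile. The blind forecast of 25.0 kcal/mol for the barrier in electronic energy above the complex of the two partners at B3LYP-D3(BJ)/ma-def2-SVP (with p functions on hydrogen) in a conductor-like polarizable continuum model of acetonitrile was 7.8 kcal/mol too high.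

Do the two bonds change together or one after the other? S8-C7 is half changed at 56% of the stretch of the path in which the bonds change. C7-Cl9 is half changed at 41% of that stretch. On the sequence, the blind forecast that C7-Cl9 would change before S8-C7 along the path has the numbers leaning in its favour: they put C7-Cl9 ahead, though not by enough on every measure for a firm call. The forecast that the path would run in one stage holds: the path runs in one stage.

Back to S8-C7 and C7-Cl9 once more: at 96% of the stretch of the path in which the bonds change the electronic energy at B3LYP-D3(BJ)/ma-def2-SVP (with p functions on hydrogen) in a conductor-like polarizable continuum model of acetonitrile is 3.3 kcal/mol above the complex of the two partners, with S8-C7 at 2.01 Å (bond order 0.86), C7-Cl9 at 2.93 Å (0.04).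

The point at 96% of that stretch is not the path's end: its energy stands 8.1 kcal/mol above the minimum at the product end of the path.

The calculation gives a reaction energy of -4.8 kcal/mol in electronic energy between the minima at the two ends of the path at B3LYP-D3(BJ)/ma-def2-SVP (with p functions on hydrogen) in a conductor-like polarizable continuum model of acetonitrile.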